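`CO[C:4]([CH:2]=[CH2:7])=[CH2:1].O=C1NC(=O)[CH:8]=[CH:6]1`

Notes to self on what "the barrier" of this cycloaddition means. The bonds change inside a ring of six atoms: C1, C4, C2, C7 from the diene `C=CC(=C)OC`, and C6, C8 from the ring alkene of `O=C1C=CC(=O)N1`. With labels, the whole step is `CO[C:4]([CH:2]=[CH2:7])=[CH2:1].O=C1NC(=O)[CH:8]=[CH:6]1>>CO[C:4]1=[CH:2][CH2:7][C@H:6]2C(=O)NC(=O)[C@H:8]2[CH2:1]1`. Two bonds form: C7-C6 forms and C1-C8 forms. C2-C4 rises to a double bond. C7-C2 drops to a single bond, C4-C1 drops to a single bond, and C6-C8 drops to a single bond. The methoxy group stays on C4 throughout, and the product `COC1=CC[C@H]2C(=O)NC(=O)[C@H]2C1` holds a new six-membered carbocycle joined to the five-membered imide ring. The transition state is the endo one.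

Open questions for later reading. How high is the saddle point? How does that height depend on the kind of energy quoted? How does it depend on the level applied to the same geometries, and on the medium?

Convention before anything else: barriers are counted from the separated molecules; unless something else is named they are given in electronic energy, in the gas phase, at ωB97M-V/def2-TZVP//B3LYP-D3(BJ)/def2-SVP. In that convention the calculation gives a 12.4 kcal/mol barrier in electronic energy above the separated molecules at ωB97M-V/def2-TZVP//B3LYP-D3(BJ)/def2-SVP in the gas phase.

Now the kinds of energy, one at a time. With the vibrational ground state included I get a 14.2 kcal/mol barrier in electronic energy with zero-point energy above the separated molecules at ωB97M-V/def2-TZVP//B3LYP-D3(BJ)/def2-SVP in the gas phase. The enthalpy of activation is the difference in enthalpy between the transition state and the starting molecules, meaning the electronic energy together with zero-point and thermal terms. For this step it comes out as a 13.4 kcal/mol barrier in enthalpy above the separated molecules at ωB97M-V/def2-TZVP//B3LYP-D3(BJ)/def2-SVP in the gas phase. Next in line is a 27.5 kcal/mol barrier in free energy (harmonic, 1 atm) above the separated molecules at ωB97M-V/def2-TZVP//B3LYP-D3(BJ)/def2-SVP in the gas phase. As for the size of that move, going from electronic energy to free energy (harmonic, 1 atm) at B3LYP-D3(BJ)/def2-SVP in the gas phase raises the barrier, counted from the separated molecules, by 15.0 kcal/mol. Treating the soft vibrations differently leads to a 27.8 kcal/mol barrier in free energy (low modes after Grimme, 1 atm) above the separated molecules at ωB97M-V/def2-TZVP//B3LYP-D3(BJ)/def2-SVP in the gas phase. Changing the standard state as well, the computed value is a 25.9 kcal/mol barrier in free energy (low modes after Grimme, 1 M) above the separated molecules at ωB97M-V/def2-TZVP//B3LYP-D3(BJ)/def2-SVP in the gas phase.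

Then the level of theory, with the structures held fixed. Side by side, on the geometries optimised at B3LYP-D3(BJ)/def2-SVP, the saddle point's and those of the minima on both sides, the barrier in electronic energy above the separated molecules in the gas phase comes to 4.7 kcal/mol at B3LYP-D3(BJ)/def2-SVP, 16.0 kcal/mol at B3LYP/6-31G(d), 11.8 kcal/mol at ωB97X-D/6-311+G(d,p) and 12.4 kcal/mol at ωB97M-V/def2-TZVP. Written as shifts for quick reference: set against B3LYP-D3(BJ)/def2-SVP, B3LYP/6-31G(d)//B3LYP-D3(BJ)/def2-SVP raises the barrier, counted from the separated molecules, by 11.4 kcal/mol, both in electronic energy in the gas phase. Likewise, set against B3LYP-D3(BJ)/def2-SVP, ωB97X-D/6-311+G(d,p)//B3LYP-D3(BJ)/def2-SVP raises the barrier, counted from the separated molecules, by 7.1 kcal/mol, both in electronic energy in the gas phase.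

The medium comes at the end, two solvents with two continuum models each. For toluene, going from the gas phase to a conductor-like polarizable continuum model of toluene at B3LYP-D3(BJ)/def2-SVP, in electronic energy, moves the barrier, counted from the separated molecules, by 0.2 kcal/mol, which counts as about the same. With the other toluene model, going from the gas phase to the SMD (solvation model based on density) continuum model of toluene at B3LYP-D3(BJ)/def2-SVP, in electronic energy, moves the barrier, counted from the separated molecules, by 0.9 kcal/mol, which counts as about the same. For acetonitrile, going from the gas phase to a conductor-like polarizable continuum model of acetonitrile at B3LYP-D3(BJ)/def2-SVP, in electronic energy, moves the barrier, counted from the separated molecules, by 0.3 kcal/mol, which counts as about the same. Finally, going from the gas phase to the SMD (solvation model based on density) continuum model of acetonitrile at B3LYP-D3(BJ)/def2-SVP, in electronic energy, moves the barrier, counted from the separated molecules, by 0.7 kcal/mol, which counts as about the same.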